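As drawn, `Cl/[CH:7]=[CH:5]/[CH:2]=[O:3].CO[CH:8]=[CH2:4]>>CO[C@@H:8]1[O:3][CH:2]=[CH:5][C@H:7](Cl)[CH2:4]1` carries a chlorine on C7 and a carbonyl oxygen, O3, on C2, while the methoxy group sits on C8, whose neighbour C4 is a methylene end. The new bonds are C7-C4 and O3-C8, and they close a six-membered ring with one oxygen in it. In that ring C5-C2 rises to a double bond, and C2-O3, C7-C5 and C8-C4 drop to single bonds. As drawn, from left to right, this step is a hetero-Diels-Alder reaction of a heterodiene with an alkene. The saddle point discussed below is the endo one, with the methoxy group as the reference group.

From the structures alone, the forecaster reasoned that the chlorine on C7 would deplete the conjugated aldehyde further. It reasoned that the methoxy group would make C4 strongly nucleophilic. The forecaster argued that this strong pairing should hold the barrier down for two neutral partners. The forecaster reasoned that trading two pi bonds for two sigma bonds would release energy. It expected the strong carbonyl pi bond to trim that release relative to an all-carbon ring closure.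

Throughout this discussion, energies are given in electronic energy at ωB97M-V/def2-TZVP//B3LYP-D3(BJ)/def2-SVP in the gas phase and a barrier is counted from the separated molecules, unless something else is named. For the saddle point, the calculation arrives at a 17.9 kcal/mol barrier at ωB97M-V/def2-TZVP//B3LYP-D3(BJ)/def2-SVP in the gas phase, in electronic energy, above the separated molecules. The blind forecast of 19.0 kcal/mol for the barrier in electronic energy above the separated molecules at ωB97M-V/def2-TZVP//B3LYP-D3(BJ)/def2-SVP in the gas phase came out 1.1 kcal/mol too high, which counts as a hit.

That figure is one of several for the same saddle point. Zero-point energy comes next, with a 19.6 kcal/mol barrier at ωB97M-V/def2-TZVP//B3LYP-D3(BJ)/def2-SVP in the gas phase, in electronic energy with zero-point energy, above the separated molecules. Enthalpy is the following kind, and the calculation reaches an 18.8 kcal/mol barrier at ωB97M-V/def2-TZVP//B3LYP-D3(BJ)/def2-SVP in the gas phase, in enthalpy, above the separated molecules. Passing to free energy, the saddle point stands at a 32.5 kcal/mol barrier at ωB97M-V/def2-TZVP//B3LYP-D3(BJ)/def2-SVP in the gas phase, in free energy (harmonic, 1 atm), above the separated molecules. Treating the low modes after Grimme yields a 32.8 kcal/mol barrier at ωB97M-V/def2-TZVP//B3LYP-D3(BJ)/def2-SVP in the gas phase, in free energy (low modes after Grimme, 1 atm), above the separated molecules.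

The standard state of a free energy for dissolved molecules is a fixed reference concentration of each species, in place of a fixed reference pressure of the gas. On that footing the harmonic treatment yields a 30.6 kcal/mol barrier at ωB97M-V/def2-TZVP//B3LYP-D3(BJ)/def2-SVP in the gas phase, in free energy (harmonic, 1 M), above the separated molecules.

The geometries can also stay as they are while the energy is evaluated anew. The barrier in electronic energy above the separated molecules in the gas phase, always with the saddle point and the minima on both sides as optimised at B3LYP-D3(BJ)/def2-SVP, comes to 11.1 kcal/mol at B3LYP-D3(BJ)/def2-SVP, 13.2 kcal/mol at PBE0-D3(BJ)/def2-TZVP, 17.0 kcal/mol at ωB97X-D/6-311+G(d,p), 14.7 kcal/mol at ωB97X-D/def2-SVP and 17.9 kcal/mol at ωB97M-V/def2-TZVP.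

Continuum media come last. Here the barrier, counted from the separated molecules, rises by 1.1 kcal/mol on the way from the gas phase into a conductor-like polarizable continuum model of acetonitrile, at B3LYP-D3(BJ)/def2-SVP, in electronic energy.

The step ends in the ring product. The step has a -32.5 kcal/mol reaction energy at ωB97M-V/def2-TZVP//B3LYP-D3(BJ)/def2-SVP in the gas phase, in electronic energy, between the minima at the two ends of the path. The step reaches a -34.4 kcal/mol reaction energy at ωB97M-V/def2-TZVP//B3LYP-D3(BJ)/def2-SVP in the gas phase, in electronic energy, between the separate, relaxed molecules of the two sides. The blind forecast of -22.0 kcal/mol for the reaction energy in electronic energy between the separate, relaxed molecules of the two sides at ωB97M-V/def2-TZVP//B3LYP-D3(BJ)/def2-SVP in the gas phase came out 12.4 kcal/mol too high.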